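In `C/[N+:9]([CH2-:7])=[CH:3]/[C:4](C)=O.CN(C)[CH:2]=[CH2:8]>>CN(C)[C@H:2]1[CH2:7][N:9](C)[C@H:3]([C:4](C)=O)[CH2:8]1`, the bonds to be made are C3-C8 and C7-C2, and C8-C2 and N9-C3 each drop to a single bond. As drawn, from left to right, this step is a 1,3-dipolar cycloaddition of an azomethine ylide to an alkene. In the ylide `[CH2-:7]/[N+:9](C)=[CH:3]\[C:4](C)=O`, the reacting chain runs through C7, N9 and C3. C7 is a methylene end with a formal negative charge. N9 carries a methyl group and the formal positive charge, and it has a double bond to C3. C3 bears one hydrogen and an acetyl group, whose carbonyl carbon is C4. In the alkene `[CH2:8]=[CH:2]N(C)C`, C2 bears one hydrogen and a dimethylamino group, and C8 is a methylene end. The product `C[C:4](=O)[C@@H:3]1[CH2:8][C@@H:2](N(C)C)[CH2:7][N:9]1C` is a five-membered ring of C2, C7, N9, C3 and C8, with N9 as its one nitrogen and no formal charge on any atom. C2 and C3 are its two drawn stereocentres, and each bears one hydrogen. The zero of every barrier is the separated molecules; barriers are told in electronic energy, at B3LYP-D3(BJ)/def2-SVP; nothing was optimised in a solvent model: the gas-phase geometries are kept, and the energy in such a model is computed on them as they are. This step has a barrier of 9.3 kcal/mol in the gas phase and one of 11.5 kcal/mol in a conductor-like polarizable continuum model of toluene; the shift with the change of medium is +2.2 kcal/mol. In the class as counted, 168 steps, the shifts centre on a median of +1.3 kcal/mol, with eight of ten inside +0.9 kcal/mol to +1.9 kcal/mol; this step belongs to those counted and lies above that span. If a further step of this class is in question, the estimate of the barrier in the conductor-like model of toluene is the value in the gas phase plus 1.3 kcal/mol; the margin on that is 0.6 kcal/mol, the span's greatest distance from the median; the margin is on the shift alone, not on how true the continuum model is. Taking this step as the case, 9.3 kcal/mol plus 1.3 kcal/mol is 10.6 kcal/mol; in the conductor-like model of toluene the calculation finds 11.5 kcal/mol, and that leaves 0.9 kcal/mol, outside the margin; had nothing been added, 2.2 kcal/mol would lie between the two. This step's numbers are for its endo transition state.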